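`C[C:1](=O)[O:8]/[CH:3]=[CH:5]\[C:2](c1cc(F)cc(F)c1)=[O:9]`

Notes to self, starting from the drawing: O8 carries an acetyl group, C2 carries a difluorophenyl ring and the ketone oxygen O9, and a two-carbon link, C3 and C5, lies between O8 and C2. The reaction as drawn: `C[C:1](=O)[O:8]/[CH:3]=[CH:5]\[C:2](c1cc(F)cc(F)c1)=[O:9]>>C[C:1](=O)[O:9]/[C:2](c1cc(F)cc(F)c1)=[CH:5]\[CH:3]=[O:8]`. As drawn, from left to right, this step is a 1,5-shift of an acyl group between the two oxygens of an enol ester of a 1,3-dicarbonyl compound.

Now the reactant, atom by atom. C1 is the acetyl carbon: it bears the methyl group, its own carbonyl oxygen and O8. O8 is the ester oxygen, bonded to C1 and to C3. C3 bears one hydrogen and is double-bonded to C5, which also bears one hydrogen and is joined to C2. As drawn, O8 and C2 stand cis across that double bond. C2 is the ketone carbon, double-bonded to O9 and joined to the phenyl ring, where the two fluorines stand meta to C2 and meta to each other. In the reactant, O9 is bonded to C2 alone. The chain O8, C3, C5, C2, O9 has five atoms, with an oxygen at each end.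

Six bonds change. O9-C1 forms and O8-C1 breaks, and C1 keeps its methyl group and its carbonyl oxygen. C2-C5 rises to a double bond. C3-O8 rises to a double bond. O9-C2 drops to a single bond. C5-C3 drops to a single bond. The product has the acetyl group on O9 and an aldehyde at C3, with the ring still on C2.

Counted from the reactant at its lowest located minimum: electronic energies, gas phase, geometries from B3LYP-D3(BJ)/def2-SVP throughout. The barrier of this step: 18.8 kcal/mol at M06-2X/def2-TZVP; 16.7 kcal/mol at ωB97M-V/def2-TZVP; the move, -2.1 kcal/mol. Eight of ten of the 160 steps of its class computed alike show a move between -2.6 kcal/mol and -1.7 kcal/mol, with a median of -2.1 kcal/mol: this step lies inside that span. A next step of this class computed alike: its barrier at M06-2X/def2-TZVP plus the class's median, give or take 0.5 kcal/mol, is what to expect at ωB97M-V/def2-TZVP: it held in eight of ten or more of these steps. For this step too the sum came within the allowance: 16.7 kcal/mol, 0.0 kcal/mol from its barrier at ωB97M-V/def2-TZVP.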